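How evenly do the two new ring bonds of this step come into being on the way to the transition state?

The reaction as drawn is `O=[C:7]=[C:1](Cl)Cl.CC[C:9]#[C:6]CC#N>>CC[C:9]1=[C:6](CC#N)[C:1](Cl)(Cl)[C:7]1=O`. As drawn, from left to right, this step is a [2+2] cycloaddition of a ketene with an alkyne to a cyclobutenone. Partner A is `O=[C:7]=[C:1](Cl)Cl`, which bears C1 and C7, and partner B is `CC[C:9]#[C:6]CC#N`, which bears C6 and C9.

Start with the atoms. C7 is the carbonyl carbon of partner A and stands doubly bonded to C1, which carries both chlorine atoms. C9 and C6 are the two ends of the triple bond of partner B: C9 bears an ethyl group, and C6 bears a methylene group that leads on to the cyano group. The new bonds pair C1 with C6 and C7 with C9: C1-C6 and C7-C9 form. C1-C7 drops to a single bond, and C9-C6, triple in the drawing, stands as a double bond in the product. The product as drawn holds a four-membered ring. Do C1-C6 and C7-C9 grow at one pace, or does one of them run on? Which partner gives up electrons as they grow? What does each partner pay to reach the shape of the saddle point, and how high does the step stand?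

The optimised saddle point shows lengths of 2.76 Å for C1-C6 and 1.73 Å for C7-C9 at the transition state. Next to these stand C1-C6 measuring 1.51 Å at the product end of the path and C7-C9 measuring 1.50 Å. To put a figure on progress: the charges are IAO charges and the bond orders are of Wiberg's kind, in the IAO basis, at B3LYP-D3(BJ)/def2-SVP. C7-C9 is further along than C1-C6 at the transition state, because the bond order of C1-C6 at the transition state, 0.13, is smaller than that of C7-C9, 0.55. Where on the path does this place the saddle point? This is an early transition state: on average the two forming bonds stand at 34% of their change in bond order at the transition state. The motion across the saddle point is a single imaginary frequency of 134i cm-1. Of the stretching of the two forming bonds in the imaginary mode, C7-C9 makes up 94%.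

Turning to the flow of electrons, partner B has given up 0.28 e of charge at the transition state, and partner A has taken up 0.28 e of charge at the transition state. Among the frontier orbitals of the separated partners, the gap from the HOMO of partner B to the LUMO of partner A at B3LYP-D3(BJ)/def2-SVP, 4.9 eV, is smaller than the gap from the HOMO of partner A to the LUMO of partner B at B3LYP-D3(BJ)/def2-SVP, 6.8 eV.

Energies come next, and here the level is ωB97M-V/def2-TZVP//B3LYP-D3(BJ)/def2-SVP in the gas phase, energies are told in free energy (harmonic, 1 M) and a barrier is measured from the separated molecules, save where something else is named. Bending the two partners into this geometry has its price: the electronic distortion energy of partner A at B3LYP-D3(BJ)/def2-SVP in the gas phase, 28.2 kcal/mol, is larger than that of partner B, 7.5 kcal/mol. In the balance with their mutual interaction, the 28.2 kcal/mol of electronic energy to distort partner A, the 7.5 kcal/mol of electronic energy to distort partner B and the electronic interaction energy of -26.1 kcal/mol between them add up to the barrier of 9.6 kcal/mol in electronic energy above the separated molecules at B3LYP-D3(BJ)/def2-SVP in the gas phase.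

How high does the step stand in free energy? On the geometries optimised at B3LYP-D3(BJ)/def2-SVP, the saddle point's and those of the minima on both sides, the barrier in free energy (harmonic, 1 M) above the separated molecules in the gas phase comes to 21.2 kcal/mol at B3LYP-D3(BJ)/def2-SVP, 19.7 kcal/mol at B3LYP-D3(BJ)/6-31G(d), 18.3 kcal/mol at PBE0-D3(BJ)/def2-SVP, 25.8 kcal/mol at ωB97X-D/def2-SVP and 28.5 kcal/mol at ωB97M-V/def2-TZVP. And where does the step end? The calculation places it at a reaction energy of -43.7 kcal/mol in free energy (harmonic, 1 M) between the separate, relaxed molecules of the two sides at ωB97M-V/def2-TZVP//B3LYP-D3(BJ)/def2-SVP in the gas phase.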